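How high is the barrier of the step `C1N[C@H]1[CH2:8][OH:5]>>[H][H].C1N[C@H]1[CH:8]=[O:5]`, and how much does that barrier depend on the kind of calculation behind it?

Start with the bonds: H5-H8 has to form, C8-H8 and O5-H5 have to break, and O5-C8 rises to a double bond. The steps classed with this one are steps that start from one molecule, taken from two public data sets and computed anew; they share one pattern of bonds with it: a hydrogen-hydrogen bond forms, a carbon-hydrogen bond breaks, a hydrogen-oxygen bond breaks and a carbon-oxygen single bond becomes a double bond. The class takes in which changing bonds share an atom and leaves out all else in a structure; in size the members go up to 9 non-hydrogen atoms.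

The reactant is an aziridine, a three-membered ring of two carbons and one nitrogen, with a hydrogen on that nitrogen. One ring carbon is a stereocentre and carries a hydroxymethyl group, whose carbon is C8. C8 bears the ring carbon, O5, H8 and a second hydrogen. O5 bears C8 and H5, which makes the reactant a primary alcohol. The two hydrogens that leave sit on neighbouring atoms, H8 on carbon and H5 on oxygen. At the saddle point the reacting atoms H5, H8, C8 and O5 form a ring of four atoms. The step gives two products. One is dihydrogen, H5 joined to H8. The other is an aldehyde on the aziridine ring: C8 now bears the ring carbon, one hydrogen and a double bond to O5, and O5 bears no hydrogen.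

The geometries come from B3LYP-D3(BJ)/def2-SVP; the barriers, electronic energies in the gas phase, count from the minimum at the reactant end of the path. The barrier of this step: 88.3 kcal/mol at B3LYP-D3(BJ)/def2-SVP; 90.9 kcal/mol at ωB97M-V/def2-TZVP; the move, +2.6 kcal/mol. For that change the class's median is +2.6 kcal/mol over 106 steps computed alike; eight of ten lie between +1.9 kcal/mol and +5.4 kcal/mol; this step lies inside that span. The class's median move, +2.6 kcal/mol, is smaller than the allowance, so it is the allowance that counts; what carries over to a next step computed alike is the barrier at B3LYP-D3(BJ)/def2-SVP plus the class's median, with an allowance of 2.8 kcal/mol, as an estimate of the barrier at ωB97M-V/def2-TZVP: of the steps counted, eight of ten or more bear that out. Taken as it is, this step's barrier at B3LYP-D3(BJ)/def2-SVP misses the one at ωB97M-V/def2-TZVP by 2.6 kcal/mol; once the median is added the distance is 0.0 kcal/mol (the sum: 90.9 kcal/mol): within the allowance. This step is one of the 106 steps counted.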